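Start from the drawings: `CC(C)(C)OC(=O)[CH:2]=[N+:9]=[N-:6].Br[C:4]#[CH:5]>>CC(C)(C)OC(=O)[C@H:2]1[N:9]=[N:6][CH:5]=[C:4]1Br`. To fix the names, partner A is `CC(C)(C)OC(=O)[CH:2]=[N+:9]=[N-:6]`, which bears C2, N6 and N9, and partner B is `[CH:5]#[C:4]Br`, which bears C4 and C5. C2 carries a hydrogen and the tert-butyl ester group, and it is joined to N9, which bears the formal positive charge; N6 is the terminal nitrogen with the formal negative charge. On the alkyne, C4 carries the bromine and C5 carries a hydrogen.

Two new bonds are needed: C2-C4 forms and N6-C5 forms, so a five-membered ring closes in `CC(C)(C)OC(=O)[C@H:2]1[N:9]=[N:6][CH:5]=[C:4]1Br`. In the drawn product the bromine-bearing carbon sits next to the ester-bearing carbon. C2-N9 drops to a single bond, and C4-C5 drops to a double bond.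

Questions to carry into the saddle point: how long are the two new bonds there, how far has each come, and which partner gives electrons?

Geometry: the reacting atoms form a ring of five atoms, the ester carbonyl group is s-cis to the reacting C2-N9 double bond, and the optimised structure has lengths of 2.25 Å for C2-C4 and 2.29 Å for N6-C5 at the transition state. For reference, the ring ends up with C2-C4 at 1.49 Å at the product end of the path and N6-C5 at 1.42 Å.

A note on definitions: the bond orders are of Wiberg's kind, in the IAO basis and the charges are IAO charges, at B3LYP-D3(BJ)/def2-SVP. On that scale, the bond order of C2-C4 at the transition state, 0.30, and that of N6-C5, 0.27, are about the same. As for overall progress, the two forming bonds have made 27% of their change in bond order on average at the transition state. In the calculation the transition state is early, and the path runs in one stage.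

Which way does charge flow? By the fragment charges, partner A has given up 0.12 e of charge at the transition state.

What does it cost to bend each partner into shape? Convention before any energy: energies are given in free energy (harmonic, 1 M) at ωB97M-V/def2-TZVP//B3LYP-D3(BJ)/def2-SVP in the gas phase, unless something else is named, and a barrier is counted from the separated molecules. In the decomposition, the 18.0 kcal/mol of electronic energy to distort partner A, the 12.2 kcal/mol of electronic energy to distort partner B and the electronic interaction energy of -16.0 kcal/mol between them add up to the barrier of 14.2 kcal/mol in electronic energy above the separated molecules at B3LYP-D3(BJ)/def2-SVP in the gas phase.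

How high is the climb? The computed answer is a 28.8 kcal/mol barrier in free energy (harmonic, 1 M) above the separated molecules at ωB97M-V/def2-TZVP//B3LYP-D3(BJ)/def2-SVP in the gas phase.

Where does the step end? The ring closure comes with a reaction energy in free energy (harmonic, 1 M) between the separate, relaxed molecules of the two sides at ωB97M-V/def2-TZVP//B3LYP-D3(BJ)/def2-SVP in the gas phase that comes to -38.1 kcal/mol.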